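`C[N-:6][N+:3]#[C:1]C(F)(F)F.C/[CH:9]=[CH:8]/[N+](=O)[O-]`

A trifluoromethyl group sits on C1 and a methyl group on N6 of `C[N-:6][N+:3]#[C:1]C(F)(F)F`, where N6 carries a formal negative charge, N3 a formal positive charge, and N3 is joined to C1 by a triple bond. In the partner `C/[CH:9]=[CH:8]/[N+](=O)[O-]`, drawn trans, a methyl group sits on C9 and a nitro group on C8, and each of these two alkene carbons also bears one hydrogen. The product side is `C[N:6]1[N:3]=[C:1](C(F)(F)F)[C@@H:9](C)[C@@H:8]1[N+](=O)[O-]`. The step drawn here, read from left to right, is a 1,3-dipolar cycloaddition of a nitrile imine to an alkene. Two bonds form: C1-C9 joins the carbon bearing the trifluoromethyl group to the alkene carbon bearing the methyl group, and N6-C8 joins the methylated nitrogen to the alkene carbon bearing the nitro group. C9-C8 drops to a single bond, and no bond breaks as drawn. The triple bond of the nitrile imine appears as a carbon-nitrogen double bond in the product, and the formal charges on N6 and N3 are gone. The product contains a five-membered ring of two adjacent nitrogens and three carbons. C8 and C9 are stereocentres in the product, each drawn with a defined configuration. Each reaction energy is taken between the separate, relaxed molecules of the two sides; the two levels differ in how the energy is computed, not in the structures: the geometries are those of B3LYP-D3(BJ)/def2-SVP; all energies are electronic energies in the gas phase. This step's reaction energy reads -69.1 kcal/mol at B3LYP-D3(BJ)/def2-SVP and -72.6 kcal/mol at ωB97M-V/def2-TZVP: the reaction energy shifts by -3.5 kcal/mol. Among the 323 steps counted for this class, the shift has its median at -5.1 kcal/mol; -6.4 kcal/mol to -2.9 kcal/mol holds eight of ten; among those counted, this step lies inside that span. On a further step of the class, its reaction energy at B3LYP-D3(BJ)/def2-SVP less 5.1 kcal/mol stands for the one at ωB97M-V/def2-TZVP, give or take 2.2 kcal/mol (how far that span reaches from its median); the margin is on the shift between the two levels alone, not on how accurate either level is. Applied to this step, the rule turns -69.1 kcal/mol into -74.2 kcal/mol (less 5.1 kcal/mol); at ωB97M-V/def2-TZVP the calculation gives -72.6 kcal/mol; the two values lie 1.6 kcal/mol apart, inside the margin.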